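Two bonds have to be made in `COC(=O)[N-:9][N+:5](C)=[CH2:6].C/[CH:2]=[CH:7]\C=O>>COC(=O)[N:9]1[N:5](C)[CH2:6][C@H:2](C)[C@@H:7]1C=O`: C6-C2 and N9-C7. In the same step C6-N5 drops to a single bond and C2-C7 drops to a single bond. As drawn, from left to right, this step is a 1,3-dipolar cycloaddition of an azomethine imine to an alkene.

Start with the left-hand partner, `[CH2:6]=[N+:5](C)[N-:9]C(=O)OC`. N5 carries a methyl group and a positive formal charge, and it is double-bonded to the methylene end C6. It is also joined to N9, which holds the negative formal charge and carries the methoxycarbonyl group. The other partner, `C/[CH:2]=[CH:7]\C=O`, is an aldehyde: C2 carries a methyl group, C7 carries the formyl group, and a double bond joins the two. The methylene carbon C6 has to reach C2, and N9 has to reach C7, so both formal charges are gone on the right-hand side. The product `COC(=O)N1[C@@H](C=O)[C@@H](C)CN1C` is a neutral molecule with a five-membered ring that holds two adjacent nitrogens. The methyl group and the formyl group stand on neighbouring ring carbons. With the formyl group as the reference group, the transition state is endo, and it is s-cis.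

Two things are open for anyone planning around this step: where the transition state lies, and how the making of the two new bonds is timed. The path runs in one stage. Unless something else is named, an energy here is an electronic energy at B3LYP-D3(BJ)/def2-SVP in the gas phase and a barrier is counted from the complex of the two partners. The charges are IAO charges and the bond orders are of Wiberg's kind, in the IAO basis.

The atoms to watch are the pairs C6 with C2 and N9 with C7. 3% of the way along the stretch of the path in which the bonds change, the electronic energy at B3LYP-D3(BJ)/def2-SVP in the gas phase lies 4.7 kcal/mol above the complex of the two partners; C6-C2 measures 2.67 Å (bond order 0.08), N9-C7 measures 2.73 Å (0.03).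

Where does the transition state lie? The transition state comes at 40% of the stretch of the path in which the bonds change. The climb to it comes out as a barrier that comes to 11.9 kcal/mol above the complex of the two partners, in electronic energy at B3LYP-D3(BJ)/def2-SVP in the gas phase. The same climb also comes out as a barrier that comes to 14.8 kcal/mol above the complex of the two partners, in electronic energy at ωB97M-V/def2-TZVP//B3LYP-D3(BJ)/def2-SVP in the gas phase.

How far have the two forming bonds come there? The two forming bonds have made 35% of their change in bond order at the transition state, on average: by that measure (under 40% early, over 60% late) it is early; where it lies on the way, in per cent of the stretch, is another measure. Which of the two has come further? At the transition state, N9-C7 is less advanced than C6-C2.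

Do the two bonds change together or one after the other? Along the path N9-C7 lags behind C6-C2. And where does each bond reach the midpoint of its change? C6-C2 reaches half of its change at 40% of the stretch of the path in which the bonds change, and N9-C7 reaches half of its change at 69% of that stretch.

Beyond the transition state, look again at the same two pairs of atoms, C6 with C2 and N9 with C7. 76% of the way along the stretch of the path in which the bonds change, the electronic energy at B3LYP-D3(BJ)/def2-SVP in the gas phase lies 1.1 kcal/mol below the complex of the two partners; C6-C2 measures 1.60 Å (bond order 0.91), N9-C7 measures 1.98 Å (0.58). The point at 76% of that stretch is not the path's end: its energy stands 27.5 kcal/mol above the minimum at the product end of the path. The calculation finds a -28.6 kcal/mol reaction energy between the minima at the two ends of the path, in electronic energy at B3LYP-D3(BJ)/def2-SVP in the gas phase.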